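The forecaster thought at once of the four-membered ring. I write the step down as drawn: `CO[C@H:5]1[C:4](=O)[CH:2]=[C:7]1c1cccc(F)c1>>CO/[CH:5]=[C:7](/c1cccc(F)c1)[CH:2]=[C:4]=O`. I read the left side with care. The ring there has four atoms. They are C2, C4, C5 and C7. C4 carries the carbonyl oxygen. C5 carries the methoxy group and a hydrogen. C7 carries the aryl group, with its fluorine in the meta position. C2 carries a hydrogen and is joined to C7 by the double bond of the ring. Now I read the right side. The ring is gone, and an open chain runs from C5 through C7 and C2 to C4. The methoxy group stays on C5. The aryl group stays on C7. C4-C5 breaks. C4-C2 rises to a double bond. C7-C5 rises to a double bond. C2-C7 drops to a single bond. I commit to that bookkeeping and go on.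

As drawn, from left to right, this step is an electrocyclic ring opening of a cyclobutenone to a vinylketene.

Now I follow the forecaster through its reasoning. Although the drawn product has the methoxy group on C5 turned inward, cis to C2, the forecaster mistakenly reasoned that this group would turn outward as the ring bond stretched. It argued that the oxygen lone pair would then mix into the electron-poor end of the breaking bond. On that premise, the mixing should stabilise the transition state and should lower the barrier relative to a bare cyclobutenone. The forecaster expected the aryl group on C7 to add a further stabilisation through conjugation. It judged the fluorine too remote to matter. The forecaster reasoned that a reasonably stable ketene product would also ease the opening. The forecaster guessed a figure for the barrier from these arguments. It expected C4-C5 to stretch well past a single bond at the transition state. The forecaster reasoned that the donor would keep that bond from going too far. The forecaster concluded that the transition state would stand in the middle of the path.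

I leave the expectations there and turn to the calculation. I start with the two ends of the path. The level is PBE0-D3(BJ)/def2-SVP//B3LYP-D3(BJ)/def2-SVP in the gas phase and the energies are given in enthalpy, unless something else is named; a barrier is counted from the minimum at the reactant end of the path. The opening carries a reaction energy of 4.9 kcal/mol in enthalpy between the minima at the two ends of the path at PBE0-D3(BJ)/def2-SVP//B3LYP-D3(BJ)/def2-SVP in the gas phase.

Next comes the top of the path. The saddle point carries a single imaginary frequency of 624i cm-1. The path runs in one stage. How high is the top? Keeping the structures of the saddle point and of the minima on both sides as B3LYP-D3(BJ)/def2-SVP gave them, the barrier in enthalpy above the minimum at the reactant end of the path in the gas phase is 31.2 kcal/mol at B3LYP-D3(BJ)/def2-SVP, 34.3 kcal/mol at M06-2X/6-311+G(d,p), 35.6 kcal/mol at M06-2X/6-31G(d), 34.2 kcal/mol at M06-2X/def2-TZVP and 33.9 kcal/mol at PBE0-D3(BJ)/def2-SVP. The blind forecast of 24.0 kcal/mol for the barrier in enthalpy above the minimum at the reactant end of the path at PBE0-D3(BJ)/def2-SVP//B3LYP-D3(BJ)/def2-SVP in the gas phase lies 9.9 kcal/mol under the calculated value.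

I ask next how far a surrounding medium moves this height. Going from the gas phase to a conductor-like polarizable continuum model of toluene at B3LYP-D3(BJ)/def2-SVP, in electronic energy, moves the barrier, counted from the reactant at its lowest located minimum, by 0.6 kcal/mol, which counts as about the same. Going from the gas phase to the SMD (solvation model based on density) continuum model of toluene at B3LYP-D3(BJ)/def2-SVP, in electronic energy, moves the barrier, counted from the reactant at its lowest located minimum, by 1.0 kcal/mol, which counts as about the same. Going from the gas phase to a conductor-like polarizable continuum model of acetonitrile at B3LYP-D3(BJ)/def2-SVP, in electronic energy, raises the barrier, counted from the reactant at its lowest located minimum, by 1.1 kcal/mol. Going from the gas phase to the SMD (solvation model based on density) continuum model of acetonitrile at B3LYP-D3(BJ)/def2-SVP, in electronic energy, raises the barrier, counted from the reactant at its lowest located minimum, by 1.4 kcal/mol.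

Now the geometry, and I take the ring bond that breaks. The optimised structures have C4-C5 at 1.58 Å at the reactant end of the path and C4-C5 at 2.11 Å at the transition state. The forecast of 2.10 Å for C4-C5 is 0.01 Å shorter than the calculated value and counts as a hit.

Two more questions remain, and they concern the electrons. By bond order is meant the Wiberg bond order in the IAO basis, by charge the IAO charge, at B3LYP-D3(BJ)/def2-SVP. I look at the two carbons of the breaking bond. The calculation has C4 with a charge of 0.34 e at the reactant end of the path and C4 with a charge of 0.37 e at the transition state. Beside them I set C5 with a charge of 0.03 e at the reactant end of the path and C5 with a charge of -0.01 e at the transition state.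

How far has each bond come at the top? The breaking bond shows a C4-C5 bond order of 0.40. Along the chain I read a C4-C2 bond order of 1.35, a C7-C5 bond order of 1.23 and a C2-C7 bond order of 1.33. C4-C5 stands at 57% of its change in bond order. The blind forecast that the transition state would be central holds: this is a central transition state. A path's ends need not be the lowest conformers: between the lowest located minima of the two sides, ωB97M-V/def2-TZVP gives an electronic reaction energy of -1.7 kcal/mol, so the reaction as a whole is downhill.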